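Let us start with what is drawn. The open chain is `N/[C:8]([C:4](O)=[CH2:7])=[CH:3]\O`. C3 carries a hydroxyl group and one hydrogen, and it is double-bonded to C8. C8 carries the amino group and is joined by a single bond to C4. C4 carries the other hydroxyl group and is double-bonded to C7, a plain methylene end. So we have four carbons in a row, C3, C8, C4, C7, with two double bonds drawn at the outside and a single bond drawn in the middle, and a heteroatom group on each carbon except C7.

Now the product, `N[C:8]1=[C:4](O)[CH2:7][C@H:3]1O`. The two ends of the chain are joined, so a ring closes. C3-C7 forms. C4-C7 drops to a single bond. C8-C3 drops to a single bond. C4-C8 rises to a double bond. C3 ends up with four different neighbours, still holding its hydroxyl group, and the amino group and the other hydroxyl group now stand on the two ends of the ring's double bond. At the saddle point the reacting atoms form a ring of four atoms.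

The saddle point and the minima on either side of it are optimised at B3LYP-D3(BJ)/def2-SVP; every other level we write up is a single point on those geometries. What we want to know is this. How high is the climb from the open chain to the saddle point? How much does that number move when we change the functional and the basis set? What does the dispersion term do to it?

We need a convention on the board at this point: unless something else is named, an energy here is an electronic energy at B3LYP-D3(BJ)/def2-SVP in the gas phase, and a barrier is counted from the minimum at the reactant end of the path.

For the climb at the level of the geometries themselves, the calculation gives a 40.3 kcal/mol barrier in electronic energy above the minimum at the reactant end of the path at B3LYP-D3(BJ)/def2-SVP in the gas phase. Going through all the levels, one functional after another, with the saddle point and the minima on both sides kept as optimised at B3LYP-D3(BJ)/def2-SVP, the barrier in electronic energy above the minimum at the reactant end of the path in the gas phase comes to 40.2 kcal/mol at B3LYP/def2-SVP, 41.3 kcal/mol at M06-2X/def2-TZVP, 40.2 kcal/mol at ωB97M-V/def2-TZVP and 40.3 kcal/mol at B3LYP-D3(BJ)/def2-SVP.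

Next, where does the ring lie against the open chain? At the level of the geometries the calculation gives a reaction energy of 13.4 kcal/mol in electronic energy between the minima at the two ends of the path at B3LYP-D3(BJ)/def2-SVP in the gas phase. With the dispersion term left out we get a reaction energy of 12.8 kcal/mol in electronic energy between the minima at the two ends of the path at B3LYP/def2-SVP//B3LYP-D3(BJ)/def2-SVP in the gas phase. The next functional yields a reaction energy of 10.3 kcal/mol in electronic energy between the minima at the two ends of the path at M06-2X/def2-TZVP//B3LYP-D3(BJ)/def2-SVP in the gas phase. The remaining one yields a reaction energy of 8.9 kcal/mol in electronic energy between the minima at the two ends of the path at ωB97M-V/def2-TZVP//B3LYP-D3(BJ)/def2-SVP in the gas phase.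

Now the shifts of the barrier against the level of the geometries, in the same order. On the dispersion term, at B3LYP-D3(BJ)/def2-SVP, in electronic energy, the D3(BJ) dispersion term moves the barrier, counted from the minimum at the reactant end of the path, by 0.1 kcal/mol, which counts as about the same. Changing the functional and the basis set, going from B3LYP-D3(BJ)/def2-SVP to M06-2X/def2-TZVP//B3LYP-D3(BJ)/def2-SVP, in electronic energy in the gas phase, moves the barrier, counted from the minimum at the reactant end of the path, by 1.0 kcal/mol, which counts as about the same. Finally, going from B3LYP-D3(BJ)/def2-SVP to ωB97M-V/def2-TZVP//B3LYP-D3(BJ)/def2-SVP, in electronic energy in the gas phase, moves the barrier, counted from the minimum at the reactant end of the path, by 0.0 kcal/mol, which counts as about the same.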